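We have two bonds to break in `c1ccc([C@@H:3]2[CH:2]=[C:9](c3ccco3)[CH2:6][N:4]=[N:5]2)cc1>>c1ccc(/[CH:3]=[CH:2]/[C:9](c2ccco2)=[CH2:6])cc1.[N:4]#[N:5]`: C6-N4 and C3-N5. Alongside them C6-C9 rises to a double bond, C2-C3 rises to a double bond and C9-C2 drops to a single bond, while N5-N4 becomes the triple bond of dinitrogen. The phenyl group stays on C3 and the furyl group stays on C9. The step drawn here, read from left to right, is a retro-Diels-Alder loss of dinitrogen from a 3,6-dihydropyridazine to a diene.

Now, we talk of "the barrier" as if this saddle point carried one number. How high is it, and in which energy? What happens to that height as we pass from one kind of energy to the next? How far does it travel with the level, and with the medium?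

Unless something else is named, an energy here is an electronic energy at ωB97M-V/def2-TZVP on geometries from B3LYP-D3(BJ)/def2-SVP in the gas phase, and a barrier is counted from the reactant at its lowest located minimum. On that footing the calculation gives us a barrier in electronic energy above the reactant at its lowest located minimum at ωB97M-V/def2-TZVP//B3LYP-D3(BJ)/def2-SVP in the gas phase that comes to 11.0 kcal/mol.

Let us walk on from the bare electronic energy. Zero-point energy comes in next. For this saddle point we write a barrier in electronic energy with zero-point energy above the reactant at its lowest located minimum at ωB97M-V/def2-TZVP//B3LYP-D3(BJ)/def2-SVP in the gas phase that comes to 9.6 kcal/mol. Enthalpy is the next stop along the way. Here the board carries a barrier in enthalpy above the reactant at its lowest located minimum at ωB97M-V/def2-TZVP//B3LYP-D3(BJ)/def2-SVP in the gas phase that comes to 9.7 kcal/mol. Then comes free energy, with every mode harmonic. That entry is a barrier in free energy (harmonic, 1 atm) above the reactant at its lowest located minimum at ωB97M-V/def2-TZVP//B3LYP-D3(BJ)/def2-SVP in the gas phase that comes to 9.8 kcal/mol. Now the low modes get their own treatment. The entry beneath it is a barrier in free energy (low modes after Grimme, 1 atm) above the reactant at its lowest located minimum at ωB97M-V/def2-TZVP//B3LYP-D3(BJ)/def2-SVP in the gas phase that comes to 9.7 kcal/mol. The standard state of a free energy for a dissolved species is the fixed concentration at which that species is taken to stand. We change the standard state for both of those entries. The board then holds a barrier in free energy (harmonic, 1 M) above the reactant at its lowest located minimum at ωB97M-V/def2-TZVP//B3LYP-D3(BJ)/def2-SVP in the gas phase that comes to 9.8 kcal/mol and a barrier in free energy (low modes after Grimme, 1 M) above the reactant at its lowest located minimum at ωB97M-V/def2-TZVP//B3LYP-D3(BJ)/def2-SVP in the gas phase that comes to 9.7 kcal/mol.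

The same walk can be taken on the geometry's own level. Two steps of it go on the board. Going from electronic energy to electronic energy with zero-point energy at B3LYP-D3(BJ)/def2-SVP in the gas phase lowers the barrier, counted from the reactant at its lowest located minimum, by 1.4 kcal/mol. At the other end of the walk, going from electronic energy to free energy (low modes after Grimme, 1 atm) at B3LYP-D3(BJ)/def2-SVP in the gas phase lowers the barrier, counted from the reactant at its lowest located minimum, by 1.3 kcal/mol.

Now we keep the geometries and change the level. On the geometries optimised at B3LYP-D3(BJ)/def2-SVP, the saddle point's and those of the minima on both sides, the barrier in electronic energy above the reactant at its lowest located minimum in the gas phase comes to 6.4 kcal/mol at B3LYP-D3(BJ)/def2-SVP, 5.5 kcal/mol at B3LYP/6-31G(d), 9.5 kcal/mol at M06-2X/def2-TZVP, 8.8 kcal/mol at PBE0-D3(BJ)/def2-TZVP and 11.0 kcal/mol at ωB97M-V/def2-TZVP. Each of these can be read against the geometry's own level. Taking the row in turn, set against B3LYP-D3(BJ)/def2-SVP, M06-2X/def2-TZVP//B3LYP-D3(BJ)/def2-SVP raises the barrier, counted from the reactant at its lowest located minimum, by 3.1 kcal/mol, both in electronic energy in the gas phase. In the same way, set against B3LYP-D3(BJ)/def2-SVP, PBE0-D3(BJ)/def2-TZVP//B3LYP-D3(BJ)/def2-SVP raises the barrier, counted from the reactant at its lowest located minimum, by 2.4 kcal/mol, both in electronic energy in the gas phase. Closing the row, set against B3LYP-D3(BJ)/def2-SVP, B3LYP/6-31G(d)//B3LYP-D3(BJ)/def2-SVP moves the barrier, counted from the reactant at its lowest located minimum, by 1.0 kcal/mol, which counts as about the same, both in electronic energy in the gas phase.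

Next we surround the molecule with a continuum, two media and two models. For the one medium, going from the gas phase to a conductor-like polarizable continuum model of acetonitrile at B3LYP-D3(BJ)/def2-SVP, in electronic energy, raises the barrier, counted from the reactant at its lowest located minimum, by 1.1 kcal/mol, and going from the gas phase to the SMD (solvation model based on density) continuum model of acetonitrile at B3LYP-D3(BJ)/def2-SVP, in electronic energy, raises the barrier, counted from the reactant at its lowest located minimum, by 1.7 kcal/mol. For the other, going from the gas phase to a conductor-like polarizable continuum model of toluene at B3LYP-D3(BJ)/def2-SVP, in electronic energy, moves the barrier, counted from the reactant at its lowest located minimum, by 0.6 kcal/mol, which counts as about the same, and going from the gas phase to the SMD (solvation model based on density) continuum model of toluene at B3LYP-D3(BJ)/def2-SVP, in electronic energy, raises the barrier, counted from the reactant at its lowest located minimum, by 1.1 kcal/mol.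

Where does the step lead, once the saddle point is passed? The path ends at the diene and dinitrogen. For the whole path we note a -34.3 kcal/mol reaction energy in electronic energy between the minima at the two ends of the path at B3LYP-D3(BJ)/def2-SVP in the gas phase. The final line on the board is a -37.0 kcal/mol reaction energy in electronic energy between the minima at the two ends of the path at ωB97M-V/def2-TZVP//B3LYP-D3(BJ)/def2-SVP in the gas phase.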